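I look at the drawings first. The hydrogen member is `O=[C:4]=[CH2:3].O=[C:5]=[CH2:9]>>O=[C:4]1[CH2:3][C:5](=O)[CH2:9]1`: two ketenes join into a four-membered ring. The methylthio member is `O=[C:4]=[CH2:3].CS[CH:9]=[C:5]=O>>CS[C@H:9]1[C:4](=O)[CH2:3][C:5]1=O`. One thing differs. C9 carries a methylthio group in place of a hydrogen. C3 and C4 belong to the partner that stays the same in both reactions. C5 and C9 belong to the partner that bears the change. C9 is a reacting atom. The new bond C4-C9 ends there. Its neighbour C5 receives the other new bond, C3-C5. The old double bonds C3-C4 and C9-C5 each drop to a single bond. The group therefore sits directly on the ring being made. That much I can settle from the structures.

Now for what one might predict from them. The forecaster reasoned that sulfur would give electron density to its ketene and make C5 a weaker target for C3. It expected the group on C9 to get in the way as the two ketenes close in. It thought that a better nucleophile at C9 would offset this only in part. The forecaster concluded that the hydrogen member would have the lower barrier and that the gap would be moderate.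

Now the energies. The level is ωB97M-V/def2-TZVP//B3LYP-D3(BJ)/def2-SVP in the gas phase and the energies are given in electronic energy, unless something else is named; a barrier is counted from the separated molecules. The blind forecast that the hydrogen member would have the lower barrier does not hold: the barrier in electronic energy above the separated molecules at ωB97M-V/def2-TZVP//B3LYP-D3(BJ)/def2-SVP in the gas phase for the hydrogen member, 22.9 kcal/mol, is higher than that for the methylthio member, 18.9 kcal/mol. On the size of the gap, the blind forecast of 2.5 kcal/mol for the gap by which the hydrogen member would lie below the other, both barriers taken in electronic energy above the separated molecules at ωB97M-V/def2-TZVP//B3LYP-D3(BJ)/def2-SVP in the gas phase, came out 6.5 kcal/mol too large. I write the difference down once more as a single figure. The barrier in electronic energy above the separated molecules at ωB97M-V/def2-TZVP//B3LYP-D3(BJ)/def2-SVP in the gas phase of the methylthio member lies 4.0 kcal/mol below that of the hydrogen member.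

Next I go to the two transition states. By bond order is meant the Wiberg bond order in the IAO basis, by charge the IAO charge, at B3LYP-D3(BJ)/def2-SVP. The group stands on C9. The bond to ask about now is C4-C9. C4-C9 at the transition state of the hydrogen member, 2.57 Å, is shorter than that bond at the transition state of the methylthio member, 2.78 Å. Then I turn to C3-C5 and the atoms of the unchanged partner. The two members are about the same in the C3-C5 distance, the charge on C3 and the charge on C4, all at the transition state. Within each member I compare the two new bonds. C3-C5 at the transition state of the hydrogen member, 1.74 Å, is shorter than C4-C9, 2.57 Å, and at the transition state of the hydrogen member, C4-C9 is less advanced than C3-C5. C3-C5 at the transition state of the methylthio member, 1.73 Å, is shorter than C4-C9, 2.78 Å, and at the transition state of the methylthio member, C4-C9 is less advanced than C3-C5.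

What happens at the atoms of the changed partner? The charge on C9 at the transition state of the hydrogen member, -0.50 e, is more negative than that at the transition state of the methylthio member, -0.46 e, and the charge on C5 at the transition state of the methylthio member, 0.30 e, is more negative than that at the transition state of the hydrogen member, 0.33 e. Where does each transition state sit on the path? The transition state of the hydrogen member is central, and the transition state of the methylthio member is early. Where does the step end? The reaction energy in electronic energy between the separate, relaxed molecules of the two sides at ωB97M-V/def2-TZVP//B3LYP-D3(BJ)/def2-SVP in the gas phase for the hydrogen member, -23.2 kcal/mol, and that for the methylthio member, -23.4 kcal/mol, are about the same. I check one more comparison, on the geometry's own footing. The barrier in electronic energy above the separated molecules at B3LYP-D3(BJ)/def2-SVP in the gas phase for the hydrogen member, 18.9 kcal/mol, is higher than that for the methylthio member, 13.1 kcal/mol.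

Does the barrier go with the C4-C9 distance at the transition state here?

In this pair the lower barrier in electronic energy above the separated molecules at ωB97M-V/def2-TZVP//B3LYP-D3(BJ)/def2-SVP in the gas phase goes with the longer C4-C9 distance at the transition state.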